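`C[S@@:5](=[O:3])[C@H:9]1CC[CH2:1]1`

A methyl group and an oxygen sit on sulfur S5, and S5 is bonded to C9, a carbon of a four-membered ring, in the step `C[S@@:5](=[O:3])[C@H:9]1CC[CH2:1]1>>C[S:5][OH:3].C1C[CH:1]=[CH:9]1`. As drawn, from left to right, this step is a sulfoxide syn elimination. The one molecule on the left is a sulfoxide, with the sulfur group on the ring at C9. C9 carries one hydrogen besides S5. Its ring neighbour C1 is a methylene carbon and holds H1 and one further hydrogen. Two molecules stand on the right. One is the ring as cyclobutene, `[CH:1]1=[CH:9]CC1`. The other is the small open chain `C[S:5][OH:3]`: methyl on S5, S5 on O3, O3 on H1. H1 passes from C1 to O3: H1-C1 breaks and H1-O3 forms. C9-S5 breaks, and the sulfur group leaves the ring. C1-C9 rises to a double bond. The sulfur-oxygen link, drawn double on the left, is drawn single on the right. One set of geometries, optimised at B3LYP-D3(BJ)/def2-SVP, serves both levels; reaction energies are differences between the separate, relaxed molecules of the two sides; the comparison is of electronic energies in the gas phase. At B3LYP/def2-SVP this step's reaction energy is 11.1 kcal/mol; at B3LYP-D3(BJ)/def2-SVP it is 17.9 kcal/mol: a shift of +6.8 kcal/mol. Within the class, over 87 counted steps, the same change of level shifts the reaction energy by +7.5 kcal/mol in the median, by +6.2 kcal/mol to +11.4 kcal/mol in eight of ten; among those counted, this step lies inside that span. With a further step of this class in hand, add 7.5 kcal/mol to the value at B3LYP/def2-SVP, and the result estimates that step's reaction energy at B3LYP-D3(BJ)/def2-SVP, allowing 3.9 kcal/mol (how far that span reaches from its median); that margin is on the change of level alone. This step by the rule: 11.1 kcal/mol plus 7.5 kcal/mol comes to 18.6 kcal/mol; the value computed at B3LYP-D3(BJ)/def2-SVP is 17.9 kcal/mol; the two values lie 0.7 kcal/mol apart, inside the margin.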